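Good, let us begin at the reactant end of the path, with nothing but the drawings in front of you. Here is the reaction, with the reacting atoms labelled: `CN(C)C(=O)[N-:3]/[N+:4](C)=[N:7]/C.C[C:9]#[CH:5]>>CN(C)C(=O)[N:3]1[N:4](C)[N:7](C)[C:9](C)=[CH:5]1`. As drawn, from left to right, this step is a 1,3-dipolar cycloaddition of an azimine to an alkyne. Take the nitrogen partner, `CN(C)C(=O)[N-:3]/[N+:4](C)=[N:7]/C`, and read along its chain of three nitrogens. N3 carries the negative formal charge and a carbonyl group, whose carbon bears a nitrogen with two methyl groups. N4, in the middle, carries the positive formal charge and a methyl group. N7 carries a methyl group too, and N7-N4 is drawn as a double bond. Now the other partner, `C[C:9]#[CH:5]`. Its triple bond is C9-C5; C9 bears a methyl group and C5 bears a hydrogen.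

Now compare the product as drawn, `CN(C)C(=O)[N:3]1[N:4](C)[N:7](C)[C:9](C)=[CH:5]1`. It is a ring of five atoms, and it carries no formal charges. Two bonds form. N7 takes up a bond to C9, and N3 takes up a bond to C5. The two ends of the nitrogen chain are tied to the two carbons of the triple bond. In the product N7-N4 is drawn as a single bond and C9-C5 as a double bond, and N4 still sits between N3 and N7.

You need two conventions from here on. Unless something else is named, an energy here is an electronic energy at B3LYP-D3(BJ)/def2-SVP in the gas phase, and a barrier is counted from the complex of the two partners. Bond orders are Wiberg bond orders in the IAO basis. Along the path the bonds change in one stage. Keep your eyes on two pairs of atoms, N7 with C9 and N3 with C5. Where do they stand at the opening of the stretch we are following? At 1% of the stretch of the path in which the bonds change the electronic energy at B3LYP-D3(BJ)/def2-SVP in the gas phase is 9.5 kcal/mol above the complex of the two partners, with N7-C9 at 2.67 Å (bond order 0.05), N3-C5 at 2.53 Å (0.06).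

Where does the transition state lie? The transition state comes at 44% of the stretch of the path in which the bonds change. Judged by how far the bond changes have come, the transition state is early. And how high is it? The calculation gives a barrier in electronic energy above the complex of the two partners at B3LYP-D3(BJ)/def2-SVP in the gas phase that comes to 19.9 kcal/mol. Beside that number you have a barrier in electronic energy above the complex of the two partners at ωB97M-V/def2-TZVP//B3LYP-D3(BJ)/def2-SVP in the gas phase that comes to 23.7 kcal/mol.

Now go over the top, and look at N7-C9 and N3-C5 again. What do you find for these two bonds on the other side? At 99% of the stretch of the path in which the bonds change the electronic energy at B3LYP-D3(BJ)/def2-SVP in the gas phase is 30.9 kcal/mol below the complex of the two partners, with N7-C9 at 1.51 Å (bond order 1.01), N3-C5 at 1.49 Å (0.99). At 99% of that stretch the path is not yet at its end: the energy there lies 10.3 kcal/mol above the minimum at the product end of the path. For the whole path the calculation finds a reaction energy in electronic energy between the minima at the two ends of the path at B3LYP-D3(BJ)/def2-SVP in the gas phase that comes to -41.2 kcal/mol.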